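The step as drawn is `CC(=O)N[c:4]1o[cH:2][cH:8][cH:7]1.COC(=O)[CH:3]=[O:6]>>COC(=O)[C@@H:3]1[C@H:2]2O[C@:4](NC(C)=O)([CH:7]=[CH:8]2)[O:6]1`. In the five-membered ring of the left-hand molecule, C4 carries the acetylamino group through its nitrogen and is bonded to the ring oxygen and to C7. C2, the other carbon on the ring oxygen, carries only hydrogen, and its neighbour is C8. In the second molecule, C3 carries hydrogen and the methoxycarbonyl group, and O6 is the carbonyl oxygen doubly bonded to C3.

As drawn, from left to right, this step is a hetero-Diels-Alder reaction of a diene with a heterodienophile.

Which bonds have to change? Two bonds form, C2-C3 and C4-O6. C3-O6, C2-C8 and C7-C4 each drop to a single bond, and C8-C7 rises to a double bond. The ring oxygen stays on C2 and on C4, so it ends up as the bridge of the bicyclic product.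

At which level were the structures found? The saddle point and the minima on both sides were optimised at B3LYP-D3(BJ)/def2-SVP in the gas phase. At the saddle point the reacting atoms form a ring of six atoms, and this saddle point is endo, with the ester carbonyl group s-trans to the reacting C3-O6 double bond. Each other level here is a single point on these structures.

How high is the saddle point above the two molecules, what does the reaction energy come to, and how far do these numbers differ from level to level?

For the energies, the level is B3LYP-D3(BJ)/def2-SVP in the gas phase, the energies are given in electronic energy and a barrier is counted from the separated molecules, unless something else is named. The calculation gives a barrier that comes to 9.9 kcal/mol above the separated molecules, in electronic energy at B3LYP-D3(BJ)/def2-SVP in the gas phase. The step as a whole comes with a reaction energy that comes to -1.1 kcal/mol between the separate, relaxed molecules of the two sides, in electronic energy at B3LYP-D3(BJ)/def2-SVP in the gas phase.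

What does ωB97X-D/def2-SVP, with its basis set unchanged, give on these structures? This single point yields a barrier that comes to 10.8 kcal/mol above the separated molecules, in electronic energy at ωB97X-D/def2-SVP//B3LYP-D3(BJ)/def2-SVP in the gas phase. For the step as a whole it yields a reaction energy that comes to -5.9 kcal/mol between the separate, relaxed molecules of the two sides, in electronic energy at ωB97X-D/def2-SVP//B3LYP-D3(BJ)/def2-SVP in the gas phase. Going from B3LYP-D3(BJ)/def2-SVP to ωB97X-D/def2-SVP//B3LYP-D3(BJ)/def2-SVP, in electronic energy in the gas phase, moves the barrier, counted from the separated molecules, by 0.9 kcal/mol: the two values count as about the same.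

And ωB97M-V/def2-TZVP, the remaining level, with another basis set? Its single point yields a barrier that comes to 10.6 kcal/mol above the separated molecules, in electronic energy at ωB97M-V/def2-TZVP//B3LYP-D3(BJ)/def2-SVP in the gas phase. The step as a whole now comes with a reaction energy that comes to -7.0 kcal/mol between the separate, relaxed molecules of the two sides, in electronic energy at ωB97M-V/def2-TZVP//B3LYP-D3(BJ)/def2-SVP in the gas phase. Going from B3LYP-D3(BJ)/def2-SVP to ωB97M-V/def2-TZVP//B3LYP-D3(BJ)/def2-SVP, in electronic energy in the gas phase, moves the barrier, counted from the separated molecules, by 0.7 kcal/mol: the two values count as about the same.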